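Bonds to make and break in `FC(F)(F)[C:1](=[CH:4]/[CH3:5])/[CH:8]=[CH:6]/c1ccccc1>>FC(F)(F)/[C:1]([CH:4]=[CH2:5])=[CH:8]/[CH2:6]c1ccccc1`: H5-C6 forms and H5-C5 breaks. Those two are the whole list of bonds made or lost outright: one hydrogen changes carbons, and the carbon skeleton keeps its connections.

Walk along the reactant, `[CH3:5]/[CH:4]=[C:1](\[CH:8]=[CH:6]\c1ccccc1)C(F)(F)F`, to see what that asks of the rest. C5 is a methyl carbon, and H5 is one of its three hydrogens. C5 hangs on C4, and C4 is double-bonded to C1. C1 carries the trifluoromethyl group and a single bond to C8. C8 is double-bonded to C6, and C6 carries the phenyl ring. Read as a chain, that is C5, C4, C1, C8, C6: five carbons, with a diene in the four from C4 to C6 and the methyl carbon at the open end. H5 sets off from one end of this chain and lands on the other end.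

Now the bookkeeping. C5 gives up H5, C6 takes it on, and every carbon in the chain has to keep four bonds, so the double bonds shift one place along. C5-C4 rises to a double bond. C1-C8 rises to a double bond. C4-C1 drops to a single bond. C8-C6 drops to a single bond.

That gives the product, `[CH2:5]=[CH:4]/[C:1](=[CH:8]\[CH2:6]c1ccccc1)C(F)(F)F`. C4 and C5 are now a vinyl group on C1, with C5 as a methylene end. C1 keeps the trifluoromethyl group and is double-bonded to C8. C6 is a methylene carbon between C8 and the phenyl ring. The chain holds a diene again, now in the four from C5 to C8. The bonds inside the phenyl ring stay off the list of changes, and neither side bears a formal charge.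

Each number in a solvent rests on single points at the gas-phase geometries, in electronic energy at B3LYP-D3(BJ)/def2-SVP, and is set against the gas phase; the barrier is counted from the minimum at the reactant end of the path; up to 0.5 kcal/mol counts as about the same. For the move of H5 from C5 to C6 the calculation finds a barrier of 35.6 kcal/mol in the gas phase. For acetonitrile, the conductor-like model raises the barrier by 0.1 kcal/mol; SMD raises it by 0.2 kcal/mol: both count as about the same as in the gas phase. For toluene, the conductor-like model raises the barrier by 0.1 kcal/mol; SMD raises it by 0.2 kcal/mol: both count as about the same as in the gas phase. In the conductor-like model the barrier comes out about the same in acetonitrile and in toluene: 0.0 kcal/mol apart. The charges are IAO charges. The named atoms are, as drawn, the chain carbons C5, C4, C1, C8 and C6 and the travelling hydrogen H5: H5-C6 forms, H5-C5 breaks, C5-C4 and C1-C8 rise to double bonds, and C4-C1 and C8-C6 drop to single bonds. Signs aside, the named atoms bear about as much charge at the transition state as at the reactant end of the path. In every 100 steps computed alike whose named atoms bear about as much charge, signs aside, at the transition state, acetonitrile in the conductor-like model lowers the barrier in 48, raises it in 17 and leaves it about the same in 35: this step belongs to the 35 with about the same barrier; in SMD acetonitrile leaves this step's barrier about the same.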